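`CCOc1cccc[c:4]1[N+:2]#[C-:1]`

A: Start with what is drawn. The benzene ring carries two substituents on neighbouring carbons. On C4 sits the isocyano group, bound through N2, with C1 as its outer atom. On the ring carbon next to C4 sits the ethoxy group, joined through its oxygen.

B: Any charges in the drawing?

A: Two formal ones, plus on N2 and minus on C1. Both stand in the group on C4.

B: Then show me the whole change.

A: Here it is, with labels on the reacting atoms: `CCOc1cccc[c:4]1[N+:2]#[C-:1]>>CCOc1cccc[c:4]1[C:1]#[N:2]`

A: As drawn, from left to right, this step is a rearrangement of an isocyanide to a nitrile.

B: Read the bonds off for me. What has to change?

A: C4-C1 forms and C4-N2 breaks. C1 and N2 are joined by a triple bond on both sides of the arrow. The same atoms stand on both sides, one molecule in and one molecule out. The ethoxy group keeps its place and its bonds, and no other ring atom takes part in a bond change. On the right the formal charges are gone. C1 is now the atom attached to the ring, and N2 is the outer atom of the cyano group.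

B: C4 is the atom shared by both changing bonds. That leaves three things open. How high is the barrier? Where along the path does the transition state lie? And do the two bonds change together or one after the other?

A: We need our terms. The level is B3LYP-D3(BJ)/def2-SVP in the gas phase and the energies are given in electronic energy, unless something else is named; a barrier is counted from the minimum at the reactant end of the path. By bond order is meant the Wiberg bond order in the IAO basis, by charge the IAO charge.

B: Then we watch C4. There are two distances to look at, the one to C1 and the one to N2, each with its bond order. What do they look like partway through the stretch in which they change?

A: 49% into the stretch of the path in which the bonds change, the electronic energy at B3LYP-D3(BJ)/def2-SVP in the gas phase stands at 39.0 kcal/mol above the minimum at the reactant end of the path; C4-C1 is 1.73 Å long (bond order 0.52), C4-N2 is 1.60 Å long (0.66).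

B: Where on that stretch is the transition state?

A: The transition state comes at 65% of the stretch of the path in which the bonds change. Judged by how far the bond changes have come, the transition state is late.

B: And how high is it?

A: The climb comes out as a barrier of 40.9 kcal/mol in electronic energy above the minimum at the reactant end of the path at B3LYP-D3(BJ)/def2-SVP in the gas phase. Beside it stands a barrier of 36.2 kcal/mol in electronic energy above the minimum at the reactant end of the path at ωB97M-V/def2-TZVP//B3LYP-D3(BJ)/def2-SVP in the gas phase.

B: Now the other side of the transition state. What do the same two distances at C4 look like there?

A: 75% into the stretch of the path in which the bonds change, the electronic energy at B3LYP-D3(BJ)/def2-SVP in the gas phase stands at 39.4 kcal/mol above the minimum at the reactant end of the path; C4-C1 is 1.58 Å long (bond order 0.82), C4-N2 is 1.93 Å long (0.29). The point at 75% of that stretch is not the path's end: its energy stands 60.1 kcal/mol above the minimum at the product end of the path. The step has a -20.7 kcal/mol reaction energy in electronic energy between the minima at the two ends of the path at B3LYP-D3(BJ)/def2-SVP in the gas phase.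

B: Do the two bonds change together or one after the other?

A: Along the path the bonds change in one stage. C4-C1 is half changed at 52% of the stretch of the path in which the bonds change. C4-N2 is half changed at 58% of that stretch.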